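How high is the barrier of this step, and which of the many numbers people quote deserves that name?

Take the step as drawn, `CCC[C:8]1=[C:4](Cl)[CH2:5][S:1](=O)(=O)[CH2:3]1>>CCC[C:8]([C:4](Cl)=[CH2:5])=[CH2:3].O=[S:1]=O`, and start with what sits where. The ring has five atoms. The chlorine sits on C4 and the propyl chain on C8, and these two carbons share the ring's double bond. Next to them stand the methylene carbons: C5 beside C4, and C3 beside C8. Both methylene carbons are bonded to S1, which carries two oxygens.

The step drawn here, read from left to right, is a cheletropic loss of sulfur dioxide from a 3-sulfolene to a diene.

Reading the two sides against each other, C5-S1 and C3-S1 break. C5-C4 and C8-C3 each rise to a double bond, and C4-C8 drops to a single bond.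

From these structures one would expect the chlorine and the propyl chain to take no direct part in the bond breaking. The forecaster reasoned that the chlorine would withdraw weakly and the propyl chain donate weakly. It concluded that neither would push the transition state strongly in either direction. The forecaster expected a barrier close to that of a plain sulfolene, perhaps nudged slightly upward by the groups on the forming diene. The forecaster judged that losing two carbon-sulfur single bonds while gaining one pi bond and conjugation would make the reaction mildly exothermic in electronic energy.

Now to your question about the name. One saddle point can carry several correct values, and each change below alters only what is being counted.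

The level is ωB97M-V/def2-TZVP//B3LYP-D3(BJ)/def2-SVP in the gas phase and the energies are given in electronic energy, unless something else is named; a barrier is counted from the reactant at its lowest located minimum.

For the bare electronic energy, the calculation arrives at a barrier of 36.0 kcal/mol in electronic energy above the reactant at its lowest located minimum at ωB97M-V/def2-TZVP//B3LYP-D3(BJ)/def2-SVP in the gas phase.

The blind forecast of 35.0 kcal/mol for the barrier in electronic energy above the reactant at its lowest located minimum at ωB97M-V/def2-TZVP//B3LYP-D3(BJ)/def2-SVP in the gas phase lies 1.0 kcal/mol under the calculated value and counts as a hit.

With the zero-point vibrations included, we reach a barrier of 33.6 kcal/mol in electronic energy with zero-point energy above the reactant at its lowest located minimum at ωB97M-V/def2-TZVP//B3LYP-D3(BJ)/def2-SVP in the gas phase.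

The enthalpy of activation is the difference in enthalpy between the saddle point and the reactant, so it adds the vibrational and thermal terms and the pressure-volume term to the electronic energy.

That quantity stands at a barrier of 34.1 kcal/mol in enthalpy above the reactant at its lowest located minimum at ωB97M-V/def2-TZVP//B3LYP-D3(BJ)/def2-SVP in the gas phase.

With the harmonic treatment of the vibrations, the climb comes out as a barrier of 32.6 kcal/mol in free energy (harmonic, 1 atm) above the reactant at its lowest located minimum at ωB97M-V/def2-TZVP//B3LYP-D3(BJ)/def2-SVP in the gas phase.

Handling the low modes after Grimme gives a barrier of 32.9 kcal/mol in free energy (low modes after Grimme, 1 atm) above the reactant at its lowest located minimum at ωB97M-V/def2-TZVP//B3LYP-D3(BJ)/def2-SVP in the gas phase.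

Moving that value to the other standard state brings us to a barrier of 32.9 kcal/mol in free energy (low modes after Grimme, 1 M) above the reactant at its lowest located minimum at ωB97M-V/def2-TZVP//B3LYP-D3(BJ)/def2-SVP in the gas phase.

That covers the climb, so let us turn to where the step leads. The path ends with a reaction energy in electronic energy between the minima at the two ends of the path at ωB97M-V/def2-TZVP//B3LYP-D3(BJ)/def2-SVP in the gas phase that comes to 15.0 kcal/mol.

Beside it stands a reaction energy in electronic energy between the minima at the two ends of the path at B3LYP-D3(BJ)/def2-SVP in the gas phase that comes to 2.9 kcal/mol.

Last comes a reaction energy in electronic energy between the separate, relaxed molecules of the two sides at ωB97M-V/def2-TZVP//B3LYP-D3(BJ)/def2-SVP in the gas phase that comes to 19.3 kcal/mol.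

The blind forecast of -5.0 kcal/mol for the reaction energy in electronic energy between the separate, relaxed molecules of the two sides at ωB97M-V/def2-TZVP//B3LYP-D3(BJ)/def2-SVP in the gas phase lies 24.3 kcal/mol under the calculated value.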